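I start with the vinyl member as drawn: `C=C/[CH:4]=[N+:5](/C)[CH2-:6].CO[C:3]#[C:7]C>>C=C[C@@H:4]1[N:5](C)[CH2:6][C:3](OC)=[C:7]1C`. C4 carries the vinyl group. N5 bears a methyl group and a formal plus, and C6 is an unsubstituted methylene end with a formal minus. The other member, `[CH2-:6]/[N+:5](C)=[CH:4]\C`, has a methyl group on C4 and is otherwise the same. Both meet one partner, `C[C:7]#[C:3]OC`. Its C3 holds the methoxy group and its C7 holds a methyl group. Two bonds form: C4-C7 and C6-C3. C4-N5 drops to a single bond, and C3-C7 drops from a triple to a double bond. The new ring holds five atoms: C4, N5, C6, C3 and C7. The one change sits directly on C4, an atom that gains a bond.

The forecaster reasoned that C7 would be the nucleophilic end of the partner. It reasoned that negative charge would collect on C4. The forecaster expected a vinyl group to spread that charge. It thought a methyl group would work against that charge. It argued that the vinyl reactant would start out stabilised by conjugation, and that this would offset part of the gain. The forecaster expected the vinyl member to have the lower barrier. It guessed a size for the gap as well.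

Now the energies: energies are given in electronic energy at ωB97M-V/def2-TZVP//B3LYP-D3(BJ)/def2-SVP in the gas phase, unless something else is named, and a barrier is counted from the separated molecules. The blind forecast that the vinyl member would have the lower barrier holds: the barrier in electronic energy above the separated molecules at ωB97M-V/def2-TZVP//B3LYP-D3(BJ)/def2-SVP in the gas phase for the methyl member, 2.6 kcal/mol, is higher than that for the vinyl member, 1.3 kcal/mol. As for the size of the difference, the blind forecast of 1.8 kcal/mol for the gap by which the vinyl member would lie below the other, both barriers taken in electronic energy above the separated molecules at ωB97M-V/def2-TZVP//B3LYP-D3(BJ)/def2-SVP in the gas phase, came out 0.5 kcal/mol too large, which counts as a hit. With the methyl group on C4, the barrier in electronic energy above the separated molecules at ωB97M-V/def2-TZVP//B3LYP-D3(BJ)/def2-SVP in the gas phase of the methyl member lies 1.3 kcal/mol above that of the vinyl member.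

Now I look inside each transition state. I want charges and bond progress, and I fix their meaning. The bond orders are of Wiberg's kind, in the IAO basis and the charges are IAO charges, at B3LYP-D3(BJ)/def2-SVP. Where on the path does each saddle point sit? The transition state is early in both members. I take C4-C7, the new bond at the changed carbon, and then C6-C3. I add the charges on C4 and C3. The two members are about the same in the share of its change in bond order that C4-C7 has made, the share of its change in bond order that C6-C3 has made, the charge on C4 and the charge on C3, all at the transition state. I commit to that and move on to the two remaining reacting carbons. C7 comes next. The charge on C7 at the transition state of the vinyl member, -0.16 e, is more positive than that at the transition state of the methyl member, -0.19 e. Then C6, the methylene end. The charge on C6 at the transition state of the methyl member, -0.32 e, is more negative than that at the transition state of the vinyl member, -0.27 e.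

Now the end of the step, with the ring closed. The reaction energy in electronic energy between the separate, relaxed molecules of the two sides at ωB97M-V/def2-TZVP//B3LYP-D3(BJ)/def2-SVP in the gas phase for the methyl member, -92.4 kcal/mol, is lower than that for the vinyl member, -89.6 kcal/mol. I want one more look at the two barriers. The barrier in electronic energy above the separated molecules at B3LYP-D3(BJ)/def2-SVP in the gas phase for the vinyl member, -1.4 kcal/mol, is lower than that for the methyl member, 0.3 kcal/mol.

Does the charge on C6 at the transition state go along with the barrier?

In this pair the lower barrier in electronic energy above the separated molecules at ωB97M-V/def2-TZVP//B3LYP-D3(BJ)/def2-SVP in the gas phase goes with the less negative charge on C6 at the transition state.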